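`Cl[c:2]1o[cH:5][cH:7][cH:8]1.CN(C)C(=O)[CH:4]=[CH2:9]`

Six atoms carry all the bond changes at the saddle point: C2, C8, C7, C5, C4 and C9 make up the ring of reacting atoms there, and the approach is exo with the amide partner s-cis. The two molecules are the chlorofuran `Cl[c:2]1o[cH:5][cH:7][cH:8]1` and the acrylamide `CN(C)C(=O)[CH:4]=[CH2:9]`. C2 bears the chlorine and sits next to the ring oxygen; C5 is the carbon on the other side of that oxygen. In the alkene, C4 bears the dimethylamide carbonyl and C9 is the methylene end.

Reading the drawn structures: C2-C9 forms and C5-C4 forms. C2-C8 drops to a single bond, C7-C5 drops to a single bond, C9-C4 drops to a single bond, and C8-C7 rises to a double bond. The product is the oxygen-bridged bicycle `CN(C)C(=O)[C@@H:4]1[CH2:9][C@@:2]2(Cl)[CH:8]=[CH:7][C@@H:5]1O2`, with chlorine on the bridgehead C2.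

Note to self on conventions: energies are given in electronic energy at B3LYP-D3(BJ)/def2-SVP in the gas phase, unless something else is named, and a barrier is counted from the separated molecules. The saddle point and the minima on both sides were optimised at that level; every other level below is a single point on those structures.

How high is the climb at the geometry's own level? The optimised structures yield a 15.3 kcal/mol barrier in electronic energy above the separated molecules at B3LYP-D3(BJ)/def2-SVP in the gas phase. Alongside it stands a reaction energy in electronic energy between the separate, relaxed molecules of the two sides at B3LYP-D3(BJ)/def2-SVP in the gas phase that comes to -13.2 kcal/mol.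

What does the number become when only the basis set is swapped? The single points give a 14.6 kcal/mol barrier in electronic energy above the separated molecules at B3LYP-D3(BJ)/6-31G(d)//B3LYP-D3(BJ)/def2-SVP in the gas phase. Set against B3LYP-D3(BJ)/def2-SVP, B3LYP-D3(BJ)/6-31G(d)//B3LYP-D3(BJ)/def2-SVP moves the barrier, counted from the separated molecules, by 0.7 kcal/mol, which counts as about the same, both in electronic energy in the gas phase. For the two sides of the reaction I get a reaction energy in electronic energy between the separate, relaxed molecules of the two sides at B3LYP-D3(BJ)/6-31G(d)//B3LYP-D3(BJ)/def2-SVP in the gas phase that comes to -15.7 kcal/mol.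

Next question: what comes out with the same basis set as the geometry and another functional? Here the result is a 17.8 kcal/mol barrier in electronic energy above the separated molecules at ωB97X-D/def2-SVP//B3LYP-D3(BJ)/def2-SVP in the gas phase. Set against B3LYP-D3(BJ)/def2-SVP, ωB97X-D/def2-SVP//B3LYP-D3(BJ)/def2-SVP raises the barrier, counted from the separated molecules, by 2.5 kcal/mol, both in electronic energy in the gas phase. The companion value is a reaction energy in electronic energy between the separate, relaxed molecules of the two sides at ωB97X-D/def2-SVP//B3LYP-D3(BJ)/def2-SVP in the gas phase that comes to -19.1 kcal/mol.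

Then the triple-zeta version of that level. It has a 21.5 kcal/mol barrier in electronic energy above the separated molecules at ωB97X-D/def2-TZVP//B3LYP-D3(BJ)/def2-SVP in the gas phase. Set against B3LYP-D3(BJ)/def2-SVP, ωB97X-D/def2-TZVP//B3LYP-D3(BJ)/def2-SVP raises the barrier, counted from the separated molecules, by 6.3 kcal/mol, both in electronic energy in the gas phase. The product side comes with a reaction energy in electronic energy between the separate, relaxed molecules of the two sides at ωB97X-D/def2-TZVP//B3LYP-D3(BJ)/def2-SVP in the gas phase that comes to -14.9 kcal/mol.

The remaining level keeps the triple-zeta basis. Its reaction side reads as a reaction energy in electronic energy between the separate, relaxed molecules of the two sides at ωB97M-V/def2-TZVP//B3LYP-D3(BJ)/def2-SVP in the gas phase that comes to -18.3 kcal/mol. For the saddle point there is an 18.8 kcal/mol barrier in electronic energy above the separated molecules at ωB97M-V/def2-TZVP//B3LYP-D3(BJ)/def2-SVP in the gas phase. Set against B3LYP-D3(BJ)/def2-SVP, ωB97M-V/def2-TZVP//B3LYP-D3(BJ)/def2-SVP raises the barrier, counted from the separated molecules, by 3.5 kcal/mol, both in electronic energy in the gas phase.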